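`CC1(C)C(=O)[CH:1]=[CH:6][N:5]1O`

One new bond has to be made: N5-C1 forms. In the same step C6-C1 drops to a single bond. Nothing on the list of changing bonds is marked as breaking.

What does the starting molecule look like? It is `CC1(C)C(=O)[CH:1]=[CH:6][N:5]1O`, a ring of five atoms in which N5 carries a hydroxyl group and is joined to C6. C6 is joined by a double bond to C1, and C1 stands next to the carbonyl carbon. The ring is completed by the carbon that bears the two methyl groups.

What does the step leave behind? N5 and C1 are both neighbours of C6, so the new bond closes a ring of three atoms inside the old one. The drawn product is `CC1(C)C(=O)[C@@H:1]2[CH-:6][N@+:5]12O`, with a formal positive charge on N5 and a formal negative charge on C6. N5 now has four bonds as drawn.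

Where do the geometries come from? The saddle point and the minima on both sides of it were optimised at B3LYP-D3(BJ)/def2-SVP in the gas phase. Each of the other levels is a single point on those structures. As a convention for all the energies, barriers are counted from the minimum at the reactant end of the path; unless something else is named they are given in electronic energy, in the gas phase, at B3LYP-D3(BJ)/def2-SVP.

How high is the climb from the reactant minimum to the saddle point, and how does the answer depend on the level named beside it? The shifts come before the heights, each counted from the geometry's own level.

What happens when the dispersion term is left out and the basis set is kept? For this saddle point, in electronic energy in the gas phase, the change from B3LYP-D3(BJ)/def2-SVP to B3LYP/def2-SVP//B3LYP-D3(BJ)/def2-SVP moves the barrier, counted from the minimum at the reactant end of the path, by 0.1 kcal/mol, which counts as about the same.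

What happens on going to the next level, with another basis set as well? Here, in electronic energy in the gas phase, the change from B3LYP-D3(BJ)/def2-SVP to M06-2X/def2-TZVP//B3LYP-D3(BJ)/def2-SVP moves the barrier, counted from the minimum at the reactant end of the path, by 1.0 kcal/mol, which counts as about the same.

And the last level in the row? For the same closure of N5-C1, in electronic energy in the gas phase, the change from B3LYP-D3(BJ)/def2-SVP to ωB97M-V/def2-TZVP//B3LYP-D3(BJ)/def2-SVP lowers the barrier, counted from the minimum at the reactant end of the path, by 1.5 kcal/mol.

Now the heights themselves, in the same order. In the calculation, the barrier in electronic energy above the minimum at the reactant end of the path in the gas phase, always with the saddle point and the minima on both sides as optimised at B3LYP-D3(BJ)/def2-SVP, comes to 98.1 kcal/mol at B3LYP-D3(BJ)/def2-SVP, 98.1 kcal/mol at B3LYP/def2-SVP, 97.2 kcal/mol at M06-2X/def2-TZVP and 96.6 kcal/mol at ωB97M-V/def2-TZVP.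

What separates the two minima at the ends of the path? At the geometry's own level the calculation finds a reaction energy in electronic energy between the minima at the two ends of the path at B3LYP-D3(BJ)/def2-SVP in the gas phase that comes to 89.6 kcal/mol. The single points on the same minima have a reaction energy in electronic energy between the minima at the two ends of the path at B3LYP/def2-SVP//B3LYP-D3(BJ)/def2-SVP in the gas phase that comes to 89.7 kcal/mol. The next level in the row yields a reaction energy in electronic energy between the minima at the two ends of the path at M06-2X/def2-TZVP//B3LYP-D3(BJ)/def2-SVP in the gas phase that comes to 83.7 kcal/mol. The row closes with a reaction energy in electronic energy between the minima at the two ends of the path at ωB97M-V/def2-TZVP//B3LYP-D3(BJ)/def2-SVP in the gas phase that comes to 84.5 kcal/mol.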